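I start with the drawing. The reactant is `C=C(C)[N:7](N)[O:4][CH3:9]`. N7 carries three things: the isopropenyl group, an amino group, and the oxygen O4. O4 in turn carries the methyl carbon C9. N7 and O4 are directly bonded, and C9 sits one atom away from N7.

Now the product, `C=C(C)[N+:7](N)([O-:4])[CH3:9]`. The methyl group is on N7. N7 has four substituents and a formal positive charge. O4 keeps only its bond to N7 and carries a formal negative charge. The isopropenyl group and the amino group are drawn the same on both sides.

I list the changes. C9-O4 breaks. C9-N7 forms. That is the whole list. The methyl carbon moves from O4 to the neighbouring atom N7, and the nitrogen-oxygen bond stays drawn as a single bond throughout.

I write down my questions. How high is the barrier for this shift? Where on the path does the transition state lie? Does the path pass through any resting place, or is it one sweep? How do the two bonds at C9 stand at each end of the stretch?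

I need conventions before I read anything. For the bonds, by bond order is meant the Wiberg bond order in the IAO basis, by charge the IAO charge. For the energies, what follows is electronic energy at B3LYP-D3(BJ)/def2-SVP in the gas phase wherever nothing else is named, with each barrier counted from the minimum at the reactant end of the path.

I begin near the reactant end of the stretch and look at C9, at its distance to each of its two partners. There, 7% into the stretch of the path in which the bonds change, the electronic energy at B3LYP-D3(BJ)/def2-SVP in the gas phase stands at 38.8 kcal/mol above the minimum at the reactant end of the path; C9-N7 is 1.98 Å long (bond order 0.05), C9-O4 is 1.62 Å long (0.90).

Next I want the top. I ask where it is. In the calculation, the transition state lies at 67% of the stretch of the path in which the bonds change. I look at C9 again at that place, between O4 and N7: 67% into the stretch of the path in which the bonds change, the electronic energy at B3LYP-D3(BJ)/def2-SVP in the gas phase stands at 73.2 kcal/mol above the minimum at the reactant end of the path; C9-N7 is 1.78 Å long (bond order 0.51), C9-O4 is 1.89 Å long (0.39).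

How does that position rate? The answer is that judged by how far the bond changes have come, the transition state is central.

Now each bond by itself. I take the one to oxygen and ask where its midpoint falls: C9-O4 is half changed at 58% of the stretch of the path in which the bonds change. I ask the same of the one to nitrogen: C9-N7 is half changed at 64% of that stretch.

Then the shape of the whole route. Is there a stop on the way? The computed profile says that the path runs in one stage.

The barrier question is next. The path's own top corresponds to a barrier in electronic energy above the minimum at the reactant end of the path at B3LYP-D3(BJ)/def2-SVP in the gas phase that comes to 73.2 kcal/mol. A second treatment on the same geometries yields a barrier in electronic energy above the minimum at the reactant end of the path at ωB97M-V/def2-TZVP//B3LYP-D3(BJ)/def2-SVP in the gas phase that comes to 72.0 kcal/mol.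

One place remains, the product side of the top. I look once more at C9 and its two partners, and at what the energy is there. Near the product end, 91% into the stretch of the path in which the bonds change, the electronic energy at B3LYP-D3(BJ)/def2-SVP in the gas phase stands at 66.1 kcal/mol above the minimum at the reactant end of the path; C9-N7 is 1.69 Å long (bond order 0.77), C9-O4 is 1.97 Å long (0.12).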